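A: On the ring of `CC(=O)N[c:7]1[cH:10]cc[c:9]([O:6][CH2:11][CH:4]=[CH2:2])[cH:8]1`, O6 sits on C9 and carries the allyl chain C11, C4, C2. C8, the ring carbon next to C9, bears a hydrogen, and its other neighbour C7 bears the acetamido nitrogen.

B: And the other side of the arrow?

A: The step as drawn is `CC(=O)N[c:7]1[cH:10]cc[c:9]([O:6][CH2:11][CH:4]=[CH2:2])[cH:8]1>>CC(=O)N[C:7]1=[CH:10]C=C[C:9](=[O:6])[C@H:8]1[CH2:2][CH:4]=[CH2:11]`.

A: The step drawn here, read from left to right, is a Claisen-type [3,3]-sigmatropic rearrangement of an allyl vinyl or allyl aryl ether, sulfide or amine.

B: Which bonds must change?

A: C8-C2 forms and O6-C11 breaks. C9-O6 rises to a double bond, C11-C4 rises to a double bond, and C4-C2 drops to a single bond. The six atoms O6, C11, C4, C2, C8 and C9 make up the ring of the chair transition state.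

B: What would one expect from these structures alone?

A: The forecaster reasoned that the dienone should lie above the ether, so the transition state should be late. It reasoned that the breaking bond should run ahead of the forming one, with O6-C11 changing before C8-C2. The forecaster reasoned that the nitrogen on C7 should donate toward C8 and should ease the barrier slightly. It guessed a value for that barrier as well. It expected a single stage through one transition state.

B: Which conventions go with the numbers?

A: Here energies are given in electronic energy at B3LYP-D3(BJ)/def2-SVP in the gas phase and a barrier is counted from the minimum at the reactant end of the path, unless something else is named. Bond orders are Wiberg bond orders in the IAO basis and charges are IAO charges.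

B: What do C8-C2 and O6-C11 look like on the way up?

A: 26% of the way along the stretch of the path in which the bonds change, the electronic energy at B3LYP-D3(BJ)/def2-SVP in the gas phase lies 23.5 kcal/mol above the minimum at the reactant end of the path; C8-C2 measures 2.45 Å (bond order 0.12), O6-C11 measures 1.76 Å (0.67).

B: Where does the transition state lie?

A: The transition state is reached at 55% of the stretch of the path in which the bonds change. The blind forecast that the transition state would be late does not hold: at the transition state the two forming and breaking bonds stand, on average, at 54% of their change in bond order; under 40% counts as early and over 60% as late, so it is central; the per cent of the stretch measures something else, the place on the way.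

B: How high is that saddle point?

A: The climb comes out as a 38.0 kcal/mol barrier above the minimum at the reactant end of the path, in electronic energy at ωB97M-V/def2-TZVP//B3LYP-D3(BJ)/def2-SVP in the gas phase. Beside it stands a 31.9 kcal/mol barrier above the minimum at the reactant end of the path, in electronic energy at B3LYP-D3(BJ)/def2-SVP in the gas phase. The blind forecast of 31.0 kcal/mol for the barrier in electronic energy above the minimum at the reactant end of the path at B3LYP-D3(BJ)/def2-SVP in the gas phase proved 0.9 kcal/mol too low, which counts as a hit.

B: Do O6-C11 and C8-C2 change together or one after the other?

A: O6-C11 reaches half of its change at 41% of the stretch of the path in which the bonds change, and C8-C2 reaches half of its change at 62% of that stretch. At the transition state, O6-C11 is further along than C8-C2. As for the sequence, the blind forecast that O6-C11 would change before C8-C2 along the path holds: along the path O6-C11 changes before C8-C2. The forecast that the path would run in one stage holds: the path has a single stage.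

B: What stands at C8-C2 and O6-C11 past the saddle point?

A: 97% of the way along the stretch of the path in which the bonds change, the electronic energy at B3LYP-D3(BJ)/def2-SVP in the gas phase lies 17.3 kcal/mol above the minimum at the reactant end of the path; C8-C2 measures 1.67 Å (bond order 0.86), O6-C11 measures 2.46 Å (0.05). From the point at 97% of that stretch the energy has 8.3 kcal/mol yet to fall to the minimum at the product end of the path. The calculation gives a reaction energy of 9.0 kcal/mol between the minima at the two ends of the path, in electronic energy at B3LYP-D3(BJ)/def2-SVP in the gas phase.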